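Look at the two molecules before you think about any energy. The dipole is `C[C:1]#[N+:8][O-:6]`: a methyl group sits on C1, C1 is joined to N8, and N8 carries O6 with its formal negative charge. The alkene is `O=[N+]([O-])/[CH:7]=[CH:2]/C(F)(F)F`: C7 bears the nitro group, C2 bears the trifluoromethyl group, and the two groups stand across the double bond from each other.

Which ways can these two meet? There are two. In the path called nitro-bearing carbon at carbon, C1-C7 forms and O6-C2 forms, which leads to `C[C:1]1=[N:8][O:6][C@H:2](C(F)(F)F)[C@H:7]1[N+](=O)[O-]`. In the path called nitro-bearing carbon at oxygen, C1-C2 forms and O6-C7 forms, which leads to `C[C:1]1=[N:8][O:6][C@H:7]([N+](=O)[O-])[C@H:2]1C(F)(F)F`. Either way you close a ring of five atoms, and the product holds the same groups in swapped places.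

What would you say from the structures alone? The forecaster reasoned that the filled orbital of the dipole would meet the empty orbital of the alkene, but mistook C1 for the nucleophilic end, which in a nitrile oxide is the oxygen. The forecaster thought that the nitro group would polarise the double bond by conjugation and make C2 the electrophilic carbon. It reasoned that the trifluoromethyl group on C2 would add to this by induction, which is probably mistaken, as that group tends to polarise the double bond the opposite way. The forecaster also argued that the nitro group would stabilise negative charge growing on C7 as O6 closes onto it. The forecaster expected that the nitro-bearing carbon at oxygen path would have the lower barrier.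

A word on conventions for you to note down: what follows is electronic energy at ωB97M-V/def2-TZVP on geometries from B3LYP-D3(BJ)/def2-SVP in the gas phase wherever nothing else is named, with each barrier counted from the separated molecules. On the barriers, the blind forecast that the nitro-bearing carbon at oxygen path would have the lower barrier does not hold: the barrier in electronic energy above the separated molecules at ωB97M-V/def2-TZVP//B3LYP-D3(BJ)/def2-SVP in the gas phase on the nitro-bearing carbon at oxygen path, 8.1 kcal/mol, and that on the nitro-bearing carbon at carbon path, 7.1 kcal/mol, are about the same.

How wide is the gap? As computed, the barrier in electronic energy above the separated molecules at ωB97M-V/def2-TZVP//B3LYP-D3(BJ)/def2-SVP in the gas phase of the nitro-bearing carbon at carbon path and that of the nitro-bearing carbon at oxygen path lie 1.0 kcal/mol apart, which counts as about the same. Write the verdict beside it: the nitro-bearing carbon at carbon path and the nitro-bearing carbon at oxygen path lie too close to name a winner.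

Now walk into the two saddle points and ask how far the new bonds have come. One more convention is needed here: the bond orders are of Wiberg's kind, in the IAO basis and the charges are IAO charges, at B3LYP-D3(BJ)/def2-SVP. Where along the way do the saddle points lie? In the calculation, the transition state is early in both paths. Take the nitro-bearing carbon at carbon path: C1-C7 stands at 29% of its change in bond order at the transition state of the nitro-bearing carbon at carbon path, and O6-C2 stands at 30% of its change in bond order. The calculation's own reading of that pair is that O6-C2 and C1-C7 are about equally far along at the transition state of the nitro-bearing carbon at carbon path. Turn to the nitro-bearing carbon at oxygen path: C1-C2 stands at 32% of its change in bond order at the transition state of the nitro-bearing carbon at oxygen path, and O6-C7 stands at 23% of its change in bond order.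

What about the charges? On the dipole's side, the two paths are about the same in the charge on C1 and the charge on O6, all at the transition state. The alkene carbons are the place to look. The optimised saddle point has -0.13 e on C7 at the transition state of the nitro-bearing carbon at carbon path and -0.13 e on C2. Its rival has -0.21 e on C2 at the transition state of the nitro-bearing carbon at oxygen path and -0.06 e on C7.

Where do the two paths end in energy? For the products, the reaction energy in electronic energy between the separate, relaxed molecules of the two sides at ωB97M-V/def2-TZVP//B3LYP-D3(BJ)/def2-SVP in the gas phase on the nitro-bearing carbon at carbon path, -50.3 kcal/mol, is higher than that on the nitro-bearing carbon at oxygen path, -51.8 kcal/mol.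

One last question: what do the barriers look like at the level that supplied the geometries? There, the barrier in electronic energy above the separated molecules at B3LYP-D3(BJ)/def2-SVP in the gas phase on the nitro-bearing carbon at oxygen path, 3.2 kcal/mol, and that on the nitro-bearing carbon at carbon path, 2.7 kcal/mol, are about the same.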